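The question: trace this step along its path from the reactant end to the product end, and state the height of its barrier and the place of its transition state.

Begin at the reactant end of the path, with `c1ccc([C:8](=[O:6])[N-:3][N+:2]#[C:9]c2cccnc2)cc1`. Read along the open chain, the reacting atoms run O6, C8, N3, N2, C9. O6 is a carbonyl oxygen, double-bonded to C8. C8 also carries a phenyl ring and is single-bonded to N3. N3 bears a formal negative charge and is joined to N2. N2 bears a formal positive charge and is triple-bonded to C9, and C9 carries a pyridine ring. The two ends of this chain, O6 and C9, have no bond between them.

The product end of the path holds `c1ccc(-[c:8]2[o:6][c:9](-c3cccnc3)[n:2][n:3]2)cc1`. Its new ring has five members, two carbons, two nitrogens and one oxygen, with a phenyl ring on one carbon and a pyridine ring on the other. Reactant and product are isomers: every atom stays.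

As drawn, from left to right, this step is a ring closure of an N-acyl nitrile imine to a 1,3,4-oxadiazole.

Now compare the two drawings, with the new ring written in alternating single and double bonds. One bond forms: C9-O6 closes the ring. C8-O6 drops to a single bond. N3-C8 rises to a double bond. C9-N2, triple in the open chain, is drawn double in the ring.

For the path itself, the bond orders are of Wiberg's kind, in the IAO basis. Likewise, energies are given in electronic energy at B3LYP-D3(BJ)/def2-SVP in the gas phase, unless something else is named, and a barrier is counted from the minimum at the reactant end of the path. Along the path the bonds change in one stage.

The atoms to watch are C9 and O6, the two ends of the chain: 25% into the stretch of the path in which the bonds change, the electronic energy at B3LYP-D3(BJ)/def2-SVP in the gas phase stands at 6.1 kcal/mol above the minimum at the reactant end of the path; C9-O6 is 2.35 Å long (bond order 0.19).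

How high is the barrier? The climb comes out as a barrier of 6.1 kcal/mol in electronic energy above the minimum at the reactant end of the path at B3LYP-D3(BJ)/def2-SVP in the gas phase. Beside it stands a barrier of 4.9 kcal/mol in electronic energy above the minimum at the reactant end of the path at ωB97M-V/def2-TZVP//B3LYP-D3(BJ)/def2-SVP in the gas phase.

Where does the transition state lie? The transition state lies at 29% of the stretch of the path in which the bonds change. Judged by how far the bond changes have come, the transition state is early.

At what place in the stretch does C9-O6 reach the midpoint of its change? C9-O6 reaches half of its change at 63% of the stretch of the path in which the bonds change.

Then the bond to look at is again C9-O6: 100% into the stretch of the path in which the bonds change, the electronic energy at B3LYP-D3(BJ)/def2-SVP in the gas phase stands at 21.6 kcal/mol below the minimum at the reactant end of the path; C9-O6 is 1.44 Å long (bond order 1.01).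

The point at 100% of that stretch is not the path's end: its energy stands 10.6 kcal/mol above the minimum at the product end of the path. The calculation finds a reaction energy in electronic energy between the minima at the two ends of the path at B3LYP-D3(BJ)/def2-SVP in the gas phase that comes to -32.2 kcal/mol. With the geometries unchanged, a better level, ωB97M-V/def2-TZVP, gives this step a reaction energy of -41.3 kcal/mol.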